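In the labelled reaction `COc1ccc([C:5]2=[C:2](C(F)(F)F)[CH2:8][S:4](=O)(=O)[CH2:3]2)cc1>>COc1ccc([C:5]([C:2](C(F)(F)F)=[CH2:8])=[CH2:3])cc1.O=[S:4]=O`, the reactant holds a ring of five atoms: C5, C2, C8, S4 and C3. S4 carries two oxygen atoms as a sulfonyl group, and its two ring neighbours, C8 and C3, are methylene carbons. The remaining two ring atoms, C2 and C5, are joined by the ring double bond. C2 bears the trifluoromethyl group and is bonded to C8, while C5 bears a phenyl ring with a methoxy group in the para position and is bonded to C3. The two ends of the double bond therefore carry different groups. As drawn, from left to right, this step is a cheletropic loss of sulfur dioxide from a 3-sulfolene to a diene. Comparing the two sides, C8-S4 breaks and C3-S4 breaks, which sets free sulfur dioxide, `O=S=O`. In the same step, C8-C2 rises to a double bond, C5-C3 rises to a double bond, and C2-C5 drops to a single bond, which leaves the diene `C=C(C(=C)C(F)(F)F)c1ccc(OC)cc1`. How high is the saddle point of this step, and how far does that number differ from one level to another? The saddle point and the minima on both sides were optimised at B3LYP-D3(BJ)/def2-SVP in the gas phase; M06-2X/6-311+G(d,p) and ωB97X-D/6-311+G(d,p) enter as single points on those structures. Barriers are counted from the reactant at its lowest located minimum; unless something else is named they are given in electronic energy, in the gas phase, at B3LYP-D3(BJ)/def2-SVP. Starting from the optimised structures, going from B3LYP-D3(BJ)/def2-SVP to M06-2X/6-311+G(d,p)//B3LYP-D3(BJ)/def2-SVP, in electronic energy in the gas phase, raises the barrier, counted from the reactant at its lowest located minimum, by 8.4 kcal/mol. Along the same route, going from B3LYP-D3(BJ)/def2-SVP to ωB97X-D/6-311+G(d,p)//B3LYP-D3(BJ)/def2-SVP, in electronic energy in the gas phase, raises the barrier, counted from the reactant at its lowest located minimum, by 10.3 kcal/mol. As for the barrier itself, with the saddle point and the minima on both sides kept as optimised at B3LYP-D3(BJ)/def2-SVP, the barrier in electronic energy above the reactant at its lowest located minimum in the gas phase comes to 20.9 kcal/mol at B3LYP-D3(BJ)/def2-SVP, 29.4 kcal/mol at M06-2X/6-311+G(d,p) and 31.3 kcal/mol at ωB97X-D/6-311+G(d,p).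

What energy separates the reactant from the diene and sulfur dioxide once these two stand apart? The calculation assigns the step a reaction energy of 9.0 kcal/mol in electronic energy between the separate, relaxed molecules of the two sides at B3LYP-D3(BJ)/def2-SVP in the gas phase. Next comes a reaction energy of 12.6 kcal/mol in electronic energy between the separate, relaxed molecules of the two sides at M06-2X/6-311+G(d,p)//B3LYP-D3(BJ)/def2-SVP in the gas phase. The third value is a reaction energy of 12.8 kcal/mol in electronic energy between the separate, relaxed molecules of the two sides at ωB97X-D/6-311+G(d,p)//B3LYP-D3(BJ)/def2-SVP in the gas phase.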